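`C=CC[N:9]=[N+:1]=[N-:6].FC(F)(F)OC[C:7]#[CH:8]`

Question: what does exchanging the ethoxy group of an alkyne for a trifluoromethoxy group do to its cycloaddition with an azide, at the barrier and at the transition state?

Both reactions start from the same azide, `C=CC[N:9]=[N+:1]=[N-:6]`, and both alkynes share one skeleton: a terminal carbon C8, an inner carbon C7, and on C7 a methylene that carries an oxygen. In both reactions two bonds form, N9-C7 and N6-C8. The trifluoromethoxy member is drawn as `C=CC[N:9]=[N+:1]=[N-:6].FC(F)(F)OC[C:7]#[CH:8]>>C=CC[n:9]1[n:1][n:6][cH:8][c:7]1COC(F)(F)F`, and the ethoxy member as `C=CC[N:9]=[N+:1]=[N-:6].CCOC[C:7]#[CH:8]>>C=CC[n:9]1[n:1][n:6][cH:8][c:7]1COCC`. The one change lies in the group on that methylene: `[CH:8]#[C:7]COC(F)(F)F` has the trifluoromethoxy group, `[CH:8]#[C:7]COCC` the ethoxy group. The oxygen of the group is bonded to the methylene, and the methylene to C7. The change therefore sits neither on a reacting atom nor next to one. Does a change at that distance reach the barrier? And does it reach the two new bonds alike?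

Energies are given in electronic energy at ωB97M-V/def2-TZVP//B3LYP-D3(BJ)/def2-SVP in the gas phase and a barrier is counted from the separated molecules, unless something else is named. Going from the trifluoromethoxy member to the ethoxy member raises the barrier in electronic energy above the separated molecules at ωB97M-V/def2-TZVP//B3LYP-D3(BJ)/def2-SVP in the gas phase by 1.3 kcal/mol, from 16.0 kcal/mol to 17.3 kcal/mol.

Now the transition state of each member, bond by bond. Bond orders are Wiberg bond orders in the IAO basis, at B3LYP-D3(BJ)/def2-SVP. The bond to look at now is N9-C7, at the carbon that carries the methylene. Set side by side, the two members are about the same in the N9-C7 distance, the share of its change in bond order that N9-C7 has made and the share of its change in bond order that N6-C8 has made, all at the transition state. The other new bond, N6-C8, forms at the terminal carbon. For this distance the calculation finds that N6-C8 at the transition state of the trifluoromethoxy member, 2.13 Å, is shorter than that bond at the transition state of the ethoxy member, 2.19 Å.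

Inside each member, how do the two new bonds stand against each other? Taking the lengths, N6-C8 at the transition state of the trifluoromethoxy member, 2.13 Å, is shorter than N9-C7, 2.21 Å. Bond order gives a second measure: at the transition state of the trifluoromethoxy member, N6-C8 and N9-C7 are about equally far along. The other member has its own pair of lengths: N9-C7 at the transition state of the ethoxy member, 2.18 Å, and N6-C8, 2.19 Å, are about the same. On the second measure, at the transition state of the ethoxy member, N6-C8 and N9-C7 are about equally far along.

Where on the path does the saddle point stand? The transition state is early in both members.

And where does the step end? Each reaction closes a ring of five atoms, with the allyl group on N9 and the methylene on C7. Comparing the two ends, the reaction energy in electronic energy between the separate, relaxed molecules of the two sides at ωB97M-V/def2-TZVP//B3LYP-D3(BJ)/def2-SVP in the gas phase for the trifluoromethoxy member, -78.4 kcal/mol, and that for the ethoxy member, -77.9 kcal/mol, are about the same.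

One further pair of barriers remains: the barrier in electronic energy above the separated molecules at B3LYP-D3(BJ)/def2-SVP in the gas phase for the trifluoromethoxy member, 9.2 kcal/mol, and that for the ethoxy member, 10.1 kcal/mol, are about the same.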